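How much energy does this step cost when one water molecule is the only partner of the substrate? Let us put it on the board: `[c:3]1(=[O:4])c2c(c(sc2nc([nH:7]1)C)C(=O)N)-c1cc(cc(C(F)(F)F)c1)C(F)(F)F.[OH2:5]>>c12c(c(C(N)=O)sc1nc(C)[n:7][c:3]2[OH:4])-c1cc(cc(C(F)(F)F)c1)C(F)(F)F.[OH2:5]`. The change drawn is a proton shift from a nitrogen to the oxygen of the carbonyl group beside it, with water carrying the proton.

We read the two sides together. O4-H5 forms and H7-O5 forms, while N7-H7 breaks and H5-O5 breaks. C3-O4 becomes a single bond.

Which groups stand around these atoms? The substrate has a six-membered ring fused to a five-membered ring that carries sulfur. C3 bears O4 and is bonded to N7 and to a ring-fusion carbon. N7 has the carbon with the methyl group as its other ring neighbour. The five-membered ring carries the amide group and an aryl group with two trifluoromethyl groups. On the left, O5 holds H5; on the right, O5 holds the former H7.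

For what follows, GFN2-xTB yielded the bond orders, of Wiberg's kind.

How do the new bonds compare at the saddle point? O4-H5 at the saddle point, 1.22 Å, and H7-O5, 1.22 Å, are about the same. And the bonds that break? The saddle point has N7-H7 measuring 1.28 Å in the transition structure and H5-O5 at 1.22 Å at the transition state. For scale, the reactant side has an N7-H7 distance of 1.02 Å at the start of the path and H5-O5 at 0.98 Å at the path's reactant end. The product side has O4-H5 of length 0.99 Å at the product end and H7-O5 at 0.98 Å in the path's last minimum.

What do the bond orders say about the same picture? For the new bonds we find a bond order of 0.40 for O4-H5 in the transition state and a bond order of 0.46 for H7-O5. For the breaking bonds we find a bond order of 0.42 for N7-H7 and a bond order of 0.44 for H5-O5. And what of the carbonyl bond? There we read a bond order of 1.38 for C3-O4.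

Only now do we turn to energy. How high does the barrier lie, and where does the step finish? The geometries and energies were taken from OrbMol v2, a neural network potential. The potential approximates ωB97M-V/def2-TZVPD. Electronic energies were corrected by a small network taught on like steps at the potential's target DFT level. Values are gas-phase electronic energy, counted from the complex of both partners. This step has a barrier that comes to 17.7 kcal/mol. For the overall step we have a 4.8 kcal/mol reaction energy from the first minimum to the last, with the products together as one complex. One conformer and arrangement of the partners was followed, and a lower one may exist. Zero-point energy is missing from the electronic energies, and a hydrogen moves in this step.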